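`[CH2:3]=[S+:8][O-:7].O=C(c1ccco1)[CH:4]=[CH2:5]`

Take the ring of atoms in which the bonds change: C3, S8, O7, C4 and C5, a ring of five at the saddle point, which here is the exo one, with the ketone carbonyl s-cis to the C4-C5 double bond. The reaction as drawn is `[CH2:3]=[S+:8][O-:7].O=C(c1ccco1)[CH:4]=[CH2:5]>>O=C(c1ccco1)[C@@H:4]1[O:7][S:8][CH2:3][CH2:5]1`. The step drawn here, read from left to right, is a 1,3-dipolar cycloaddition of a sulfine (a thiocarbonyl oxide) to an alkene.

I read a scheme like this from the left, one partner at a time. The sulfine `[CH2:3]=[S+:8][O-:7]` is a three-atom unit: an unsubstituted methylene carbon, C3, double-bonded to S8, and S8 singly bonded to O7. It is drawn with a formal plus charge on S8 and a formal minus charge on O7. C3 carries two hydrogens and nothing else. The partner `[CH2:5]=[CH:4]C(=O)c1ccco1` is a vinyl ketone, and its alkene joins C4 to C5. C5 is the methylene end, with two hydrogens. C4 carries one hydrogen and the ketone carbonyl. The carbonyl carbon is bonded in turn to a furan ring, at the ring carbon next to the ring oxygen. That ketone is the one substituent on any of the reacting atoms, and the furan stands one bond beyond it. Neither the carbonyl nor the furan has a bond that changes.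

Now the bonds. Two new bonds form: C3-C5 joins the two methylene carbons, and O7-C4 joins the oxygen of the sulfine to the alkene carbon that bears the ketone. C3-S8 drops to a single bond, and C5-C4 drops to a single bond. S8 and O7 are joined by a single line on both sides of the arrow. The formal charges are gone on the right.

The product `O=C(c1ccco1)[C@H:4]1[CH2:5][CH2:3][S:8][O:7]1` holds a five-membered ring of one oxygen, one sulfur and three carbons. Going round it, the order is O7, S8, C3, C5, C4, and back to O7. C4 now has four different neighbours: O7, C5, the carbonyl carbon and its hydrogen. It is drawn as a stereocentre with one configuration. C3 and C5 are both ring methylene carbons, and S8 has single bonds to O7 and C3.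

At B3LYP-D3(BJ)/def2-SVP in the gas phase: electronic energies, counted from the complex of the two partners; a bond's progress is the share made of its change in Wiberg bond order between the path's two ends. 12.9 kcal/mol up to the saddle point, -34.4 kcal/mol from end to end of the path. The saddle point in numbers: C3-C5 2.06 Å (bond order 0.47) and O7-C4 2.43 Å (bond order 0.23). There the two forming bonds have come 34% of their way on the mean; in its class, 299 steps computed alike, the median is 37% and eight of ten lie between 33% and 39%: this step lies at the lower edge of that span, within a point of its end. Halved at the median of their reaction energies, -30.6 kcal/mol, these steps show a median of 36% at the saddle points of the more downhill half and of 38% in the other half: in this class the bonds have come less far at the saddle points of the more downhill steps; this step is of the more downhill half. Over 87 classes computed alike the classes' saddle points lie at a median of 27% in the most downhill third of the classes, by their median reaction energies (-107.9 kcal/mol to -31.5 kcal/mol), of 39% in the middle third and of 51% in the third at the uphill end (-9.5 kcal/mol to +39.7 kcal/mol); this step's class, at -30.6 kcal/mol, stands in the middle third; for related steps textbooks know this direction, the more downhill the earlier the saddle point, as the Hammond postulate. In this step's class the bonds have come within 4 points of the class's median in eight of ten or more of the steps: so much to allow for on a next step of the class; less far the more downhill that next step is. A basis as small as def2-SVP describes oxidised sulfur poorly. On the same geometries the more reliable ωB97M-V/def2-TZVP gives this step a barrier of 21.0 kcal/mol and a reaction energy of -28.7 kcal/mol. At ωB97M-V/def2-TZVP the median reaction energy for this step's class would be about -27 kcal/mol in place of -30.6 kcal/mol.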